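`O[C:8]#[C:5][CH:2]([NH2:7])[CH3:6]`

Start with the bonds. C6-C5 forms. C2-C6 breaks. That is a methyl group leaving one carbon and landing on its neighbour.

I write the reactant down: `O[C:8]#[C:5][CH:2]([NH2:7])[CH3:6]`. C2 carries the amino nitrogen N7, the methyl carbon C6 and one hydrogen. C5 is bonded to C2 and triply bonded to C8. C8 carries the hydroxyl group.

Now the product: `[H]/[O+]=[C-:8]\[C:5]([CH3:6])=[CH:2]/[NH2:7]`. C6 sits on C5. C2 keeps N7 and its hydrogen. C2-C5 rises to a double bond. C8-C5 drops to a single bond, and the bond from C8 to the oxygen rises to a double bond. C8 is drawn with a negative formal charge, and the oxygen next to it with a positive one. So the carbon chain stays as it is, and only the methyl group changes its place.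

What does the saddle point look like? C6 has to be in touch with C2 and C5 while it moves. At the saddle point, C2, C5 and C6 form a ring of three atoms. C8-C5 lies outside that ring and changes as well.

The saddle point and the minima on both sides of it were optimised at B3LYP-D3(BJ)/def2-SVP. Every other level is a single point on those geometries. I fix the convention now: unless something else is named, an energy here is an electronic energy at B3LYP-D3(BJ)/def2-SVP in the gas phase, and a barrier is counted from the minimum at the reactant end of the path.

My questions are these. How high is the barrier for moving a methyl group in this way? How far does that number differ when the level is changed? Which way does each change of level go?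

I take the shifts one level at a time. I begin with the level that keeps the basis set of the geometry. Here, going from B3LYP-D3(BJ)/def2-SVP to B3LYP/def2-SVP//B3LYP-D3(BJ)/def2-SVP, in electronic energy in the gas phase, moves the barrier, counted from the minimum at the reactant end of the path, by 0.6 kcal/mol, which counts as about the same.

Next comes the level of another functional with another basis set. For this one, going from B3LYP-D3(BJ)/def2-SVP to M06-2X/def2-TZVP//B3LYP-D3(BJ)/def2-SVP, in electronic energy in the gas phase, raises the barrier, counted from the minimum at the reactant end of the path, by 5.4 kcal/mol.

One level remains. In that case, going from B3LYP-D3(BJ)/def2-SVP to ωB97M-V/def2-TZVP//B3LYP-D3(BJ)/def2-SVP, in electronic energy in the gas phase, raises the barrier, counted from the minimum at the reactant end of the path, by 3.6 kcal/mol.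

Now the barriers themselves, in the same order of levels. For the methyl shift from C2 to C5, the barrier in electronic energy above the minimum at the reactant end of the path in the gas phase, always with the saddle point and the minima on both sides as optimised at B3LYP-D3(BJ)/def2-SVP, comes to 59.9 kcal/mol at B3LYP-D3(BJ)/def2-SVP, 60.6 kcal/mol at B3LYP/def2-SVP, 65.3 kcal/mol at M06-2X/def2-TZVP and 63.5 kcal/mol at ωB97M-V/def2-TZVP.

What about the two ends of the path? I go through the same order of levels once again. The geometry's own level yields a reaction energy in electronic energy between the minima at the two ends of the path at B3LYP-D3(BJ)/def2-SVP in the gas phase that comes to -0.6 kcal/mol. Then I note a reaction energy in electronic energy between the minima at the two ends of the path at B3LYP/def2-SVP//B3LYP-D3(BJ)/def2-SVP in the gas phase that comes to 0.3 kcal/mol. The third entry is a reaction energy in electronic energy between the minima at the two ends of the path at M06-2X/def2-TZVP//B3LYP-D3(BJ)/def2-SVP in the gas phase that comes to 5.7 kcal/mol. The list closes with a reaction energy in electronic energy between the minima at the two ends of the path at ωB97M-V/def2-TZVP//B3LYP-D3(BJ)/def2-SVP in the gas phase that comes to 2.2 kcal/mol.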